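I start with what sits on the reacting atoms. The azide `[N-:2]=[N+:1]=[N:7]c1ccc(C(F)(F)F)cc1` carries its aryl ring on N7, with a trifluoromethyl group at the far end of that ring. N1 is the middle nitrogen and N2 the free end. The alkene `[CH2:4]=[CH:8][Se]C` has the methylselanyl group on C8, while C4 is a plain methylene end. In the product `C[Se][C@@H:8]1[CH2:4][N:7](c2ccc(C(F)(F)F)cc2)[N:1]=[N:2]1` a ring of five atoms is drawn. N7-C4 forms. N2-C8 forms. C4-C8 drops to a single bond, and so does N1-N7.

Now the forecast made from the structures alone. The forecaster reasoned that the selenium group would push electron density into the alkene. It reasoned that the trifluoromethyl group would pull density out of the azide, so the pairing should be a helpful one. The forecaster argued that the azide would still have to bend and that the alkene carbons would have to pyramidalise. A climb of the usual size for such a pairing was expected. For the reaction energy, the forecaster thought that trading pi bonds for two sigma bonds should release energy clearly.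

I need a convention before any number: what follows is electronic energy at ωB97M-V/def2-TZVP on geometries from B3LYP-D3(BJ)/def2-SVP in the gas phase wherever nothing else is named, with each barrier counted from the separated molecules. The saddle point then stands as a 21.0 kcal/mol barrier in electronic energy above the separated molecules at ωB97M-V/def2-TZVP//B3LYP-D3(BJ)/def2-SVP in the gas phase. On that height, the blind forecast of 19.0 kcal/mol for the barrier in electronic energy above the separated molecules at ωB97M-V/def2-TZVP//B3LYP-D3(BJ)/def2-SVP in the gas phase lies 2.0 kcal/mol under the calculated value and counts as a hit. The product side comes as a reaction energy in electronic energy between the separate, relaxed molecules of the two sides at ωB97M-V/def2-TZVP//B3LYP-D3(BJ)/def2-SVP in the gas phase that comes to -30.7 kcal/mol. The blind forecast of -30.0 kcal/mol for the reaction energy in electronic energy between the separate, relaxed molecules of the two sides at ωB97M-V/def2-TZVP//B3LYP-D3(BJ)/def2-SVP in the gas phase lies 0.7 kcal/mol over the calculated value and counts as a hit.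

Next I change the kind of energy, one rung at a time. With zero-point energy I get a 21.9 kcal/mol barrier in electronic energy with zero-point energy above the separated molecules at ωB97M-V/def2-TZVP//B3LYP-D3(BJ)/def2-SVP in the gas phase. The enthalpy version is a 21.6 kcal/mol barrier in enthalpy above the separated molecules at ωB97M-V/def2-TZVP//B3LYP-D3(BJ)/def2-SVP in the gas phase. Then free energy, where I find a 33.6 kcal/mol barrier in free energy (harmonic, 1 atm) above the separated molecules at ωB97M-V/def2-TZVP//B3LYP-D3(BJ)/def2-SVP in the gas phase. As a shift, going from electronic energy to free energy (harmonic, 1 atm) at B3LYP-D3(BJ)/def2-SVP in the gas phase raises the barrier, counted from the separated molecules, by 12.6 kcal/mol.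

Soft vibrations need a word. In the treatment after Grimme each vibration's entropy lies between that of a harmonic oscillator and that of a free rotor, the softer the vibration the closer to the rotor, while zero-point energy and enthalpy stay harmonic. That treatment yields a 35.3 kcal/mol barrier in free energy (low modes after Grimme, 1 atm) above the separated molecules at ωB97M-V/def2-TZVP//B3LYP-D3(BJ)/def2-SVP in the gas phase. Changing the standard state as well, I arrive at a 33.4 kcal/mol barrier in free energy (low modes after Grimme, 1 M) above the separated molecules at ωB97M-V/def2-TZVP//B3LYP-D3(BJ)/def2-SVP in the gas phase.

Now the other question: from where do I count? The two partners can form a complex, and that is a second zero. Counting from it, I read a 25.4 kcal/mol barrier in electronic energy above the complex of the two partners at ωB97M-V/def2-TZVP//B3LYP-D3(BJ)/def2-SVP in the gas phase. In free energy the same zero brings a 27.7 kcal/mol barrier in free energy (harmonic, 1 atm) above the complex of the two partners at ωB97M-V/def2-TZVP//B3LYP-D3(BJ)/def2-SVP in the gas phase. On the distance between the two zeros, counted from the complex of the two partners the barrier in electronic energy at B3LYP-D3(BJ)/def2-SVP in the gas phase is 6.3 kcal/mol higher than counted from the separated molecules. Keep basis-set superposition in mind: with a double-zeta basis, partners that sit close use each other's basis functions, so the complex and the saddle point both come out a few kcal/mol too low relative to the separated molecules.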